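`CC(=O)[C:1]#[N+:2][N-:9]C.C1C[C:8](=[O:6])CCO1`

Five atoms, C1, N2, N9, C8 and O6, close into the ring in which the bonds change: `CC(=O)[C:1]#[N+:2][N-:9]C.C1C[C:8](=[O:6])CCO1>>CC(=O)[C:1]1=[N:2][N:9](C)[C:8]2(CCOCC2)[O:6]1`. As drawn, from left to right, this step is a 1,3-dipolar cycloaddition of a nitrile imine to a carbonyl group. Read the two partners with care. C1 carries the acetyl group and N9 carries the methyl group, with N2 between them; C8 and O6 are the carbonyl group of a six-membered ring. Two bonds form, C1-O6 and N9-C8. O6-C8 drops to a single bond, and C1-N2 is drawn triple on the left and double on the right.

A sceptic asks two things of any quoted height for this saddle point. Which energy is meant, and from which starting point is it counted? In the calculation, the level is ωB97M-V/def2-TZVP//B3LYP-D3(BJ)/def2-SVP in the gas phase, the energies are given in electronic energy and a barrier is counted from the separated molecules, unless something else is named. On those terms the step has a barrier of 6.4 kcal/mol above the separated molecules, in electronic energy at ωB97M-V/def2-TZVP//B3LYP-D3(BJ)/def2-SVP in the gas phase.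

Is that bare figure the whole climb? Adding the vibrational ground state gives the step a barrier of 7.3 kcal/mol above the separated molecules, in electronic energy with zero-point energy at ωB97M-V/def2-TZVP//B3LYP-D3(BJ)/def2-SVP in the gas phase. The same question can be put at the level of the geometry: at B3LYP-D3(BJ)/def2-SVP in the gas phase, electronic energy with zero-point energy in place of electronic energy moves the barrier, counted from the separated molecules, by 0.9 kcal/mol: the two values count as about the same. What of the thermal terms? Enthalpy shows a barrier of 6.9 kcal/mol above the separated molecules, in enthalpy at ωB97M-V/def2-TZVP//B3LYP-D3(BJ)/def2-SVP in the gas phase, and at B3LYP-D3(BJ)/def2-SVP in the gas phase, enthalpy in place of electronic energy moves the barrier, counted from the separated molecules, by 0.5 kcal/mol: the two values count as about the same.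

Free energy is the next thing to check. The harmonic treatment yields a barrier of 19.9 kcal/mol above the separated molecules, in free energy (harmonic, 1 atm) at ωB97M-V/def2-TZVP//B3LYP-D3(BJ)/def2-SVP in the gas phase. At the geometry's level, at B3LYP-D3(BJ)/def2-SVP in the gas phase, free energy (harmonic, 1 atm) in place of electronic energy raises the barrier, counted from the separated molecules, by 13.5 kcal/mol. Does the handling of the low modes matter? Treated that way, the step shows a barrier of 20.9 kcal/mol above the separated molecules, in free energy (low modes after Grimme, 1 atm) at ωB97M-V/def2-TZVP//B3LYP-D3(BJ)/def2-SVP in the gas phase.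

One convention remains open. The standard state of a free energy is the reference concentration at which each dissolved species is counted. On that footing the harmonic treatment yields a barrier of 18.0 kcal/mol above the separated molecules, in free energy (harmonic, 1 M) at ωB97M-V/def2-TZVP//B3LYP-D3(BJ)/def2-SVP in the gas phase. The low-mode treatment on the same footing yields a barrier of 19.0 kcal/mol above the separated molecules, in free energy (low modes after Grimme, 1 M) at ωB97M-V/def2-TZVP//B3LYP-D3(BJ)/def2-SVP in the gas phase.

The method itself is still untested. Suppose the structures stay untouched and only the electronic treatment is exchanged: what then? Keeping the structures of the saddle point and of the minima on both sides as B3LYP-D3(BJ)/def2-SVP gave them, the barrier in electronic energy above the separated molecules in the gas phase is 2.1 kcal/mol at B3LYP-D3(BJ)/def2-SVP, 9.8 kcal/mol at B3LYP/6-31G(d), 7.3 kcal/mol at M06-2X/6-311+G(d,p), 2.1 kcal/mol at PBE0-D3(BJ)/def2-SVP and 6.4 kcal/mol at ωB97M-V/def2-TZVP. How large is each change against the geometry's own level? In electronic energy in the gas phase, the change from B3LYP-D3(BJ)/def2-SVP to B3LYP/6-31G(d)//B3LYP-D3(BJ)/def2-SVP raises the barrier, counted from the separated molecules, by 7.7 kcal/mol. In electronic energy in the gas phase, the change from B3LYP-D3(BJ)/def2-SVP to M06-2X/6-311+G(d,p)//B3LYP-D3(BJ)/def2-SVP raises the barrier, counted from the separated molecules, by 5.2 kcal/mol. In electronic energy in the gas phase, the change from B3LYP-D3(BJ)/def2-SVP to PBE0-D3(BJ)/def2-SVP//B3LYP-D3(BJ)/def2-SVP moves the barrier, counted from the separated molecules, by 0.0 kcal/mol: the two values count as about the same.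

Where does the step lead? The path has a reaction energy of -40.2 kcal/mol between the minima at the two ends of the path, in electronic energy at B3LYP-D3(BJ)/def2-SVP in the gas phase. The step has a reaction energy of -47.0 kcal/mol between the minima at the two ends of the path, in electronic energy at ωB97M-V/def2-TZVP//B3LYP-D3(BJ)/def2-SVP in the gas phase.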